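`CC[C@:7]1(C(=O)N(C)C)[CH2:1][C:9](=O)[O:8]1`

Start with two bonds, C1-C7 and O8-C9, and find them in the reaction as drawn: `CC[C@:7]1(C(=O)N(C)C)[CH2:1][C:9](=O)[O:8]1>>CC[C:7](C(=O)N(C)C)=[O:8].O=[C:9]=[CH2:1]`. As drawn, from left to right, this step is a [2+2] cycloreversion of a beta-lactone to a ketene and a carbonyl compound. What happens to those two bonds? C1-C7 breaks and O8-C9 breaks. What is on the left? The reactant holds a four-membered ring. Its members are C7, C1, C9 and O8, and C9 also bears a carbonyl oxygen outside the ring. C1 is a methylene carbon. C7 carries an ethyl group and a dimethylamide carbonyl group beside its bonds to C1 and O8, and it is drawn as a stereocentre with four different partners. What stands on the right? Two separate molecules. One is `CC[C:7](=[O:8])C(=O)N(C)C`, a ketone with no stereocentre, whose carbonyl carbon C7 bears the ethyl group and the dimethylamide carbonyl group. Here C7-O8 rises to a double bond. The other is `[CH2:1]=[C:9]=O`, the ketene, with C1 as its methylene end and C9 as its central carbon. Here C1-C9 rises to a double bond. Are any atoms newly joined? None are: each of these double bonds stands between two atoms that are already neighbours in the ring. The geometries come from B3LYP-D3(BJ)/def2-SVP and stay the same at both levels; the comparison is of electronic energies in the gas phase; a reaction energy is the difference between the separate, relaxed molecules of the two sides. For this step the calculation gives a reaction energy of 29.8 kcal/mol at B3LYP-D3(BJ)/def2-SVP and of 30.5 kcal/mol at ωB97M-V/def2-TZVP, a shift of +0.7 kcal/mol. Over 167 counted steps of this class, the same change of level shifts the reaction energy by +1.3 kcal/mol in the median, by 0.0 kcal/mol to +1.8 kcal/mol in eight of ten; this step, one of those counted, lies inside that span. With a further step of this class in hand, the class's rule gives its reaction energy at ωB97M-V/def2-TZVP as the one at B3LYP-D3(BJ)/def2-SVP plus 1.3 kcal/mol; the margin is 1.3 kcal/mol (how far the span above reaches from its median); that margin is on the change of level alone. For this step the rule yields 29.8 kcal/mol plus 1.3 kcal/mol, that is 31.1 kcal/mol; the calculation at ωB97M-V/def2-TZVP has 30.5 kcal/mol; the difference, 0.6 kcal/mol, is inside the margin.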